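Which bonds change in this step, and what can I carry from it to a further step of its kind?

Begin with what sits on the reacting atoms in `C[B:2](C)[CH2:3][C:4](C(F)F)=[O:9]>>C[B:2](C)[O:9][C:4](C(F)F)=[CH2:3]`: B2 carries two methyl groups, C3 carries two hydrogens, and C4 carries a difluoromethyl group.

As drawn, from left to right, this step is a 1,3-shift of boron from carbon to oxygen in an alpha-boryl ketone.

The molecule on the left is a ketone: O9 is double-bonded to C4, and C3 links C4 to B2. The molecule on the right is a boron enolate, with an oxygen bridge between B2 and C4 and a terminal methylene at C3. On the product side B2-O9 is the new bond, and B2-C3 is gone. C3-C4 rises to a double bond, and C4-O9 drops to a single bond.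

The comparison is of electronic energies in the gas phase; the geometries come from B3LYP-D3(BJ)/def2-SVP and stay the same at both levels; reaction energies are differences between the reactant and the product, each at its lowest located minimum.

The reaction energy of this step is -20.7 kcal/mol at M06-2X/def2-TZVP, -17.9 kcal/mol at ωB97M-V/def2-TZVP: a shift of +2.8 kcal/mol.

Among the 68 steps counted for this class, the shift has its median at +2.8 kcal/mol; +2.5 kcal/mol to +3.6 kcal/mol holds eight of ten; this step is among those counted and lies inside that span.

For a further step in this class, the class's rule gives its reaction energy at ωB97M-V/def2-TZVP as the one at M06-2X/def2-TZVP plus 2.8 kcal/mol; the margin is 0.8 kcal/mol, as far as that span reaches from the median; such a margin covers the move from one level to the other and says nothing of the error left at the second.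

On this step -20.7 kcal/mol plus 2.8 kcal/mol gives -17.9 kcal/mol, which is the value computed at ωB97M-V/def2-TZVP to the tenth.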